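In `COC(=O)c1ccc([C@@H:4]2[CH:7]=[CH:1][S:8]2)cc1>>COC(=O)c1ccc(/[CH:4]=[CH:7]/[CH:1]=[S:8])cc1`, the one bond that has to break is S8-C4, and no bond forms between atoms that were apart. The reactant holds a four-membered ring containing one sulfur atom. C4 is the ring carbon that carries the benzene ring with its ester group, and it is a stereocentre on the left side and none on the right. Beside the break, S8-C1 rises to a double bond, C7-C4 rises to a double bond, and C1-C7 drops to a single bond. The ring thus becomes an open chain in which C4, C7, C1 and S8 are linked in that order, and the C7-C4 double bond is drawn trans. The step drawn here, read from left to right, is a four-electron ring opening of a 2H-thiete.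

How high is the barrier of this change? Is that height one number, or does it shift with the kind of energy and with the method applied to the same structures? And where does the step end on the energy scale?

The bare electronic energy is the place to start. The level is ωB97M-V/def2-TZVP//B3LYP-D3(BJ)/def2-SVP in the gas phase, the energies are given in electronic energy and a barrier is counted from the reactant at its lowest located minimum, unless something else is named. For this step the calculation gives a 22.9 kcal/mol barrier at ωB97M-V/def2-TZVP//B3LYP-D3(BJ)/def2-SVP in the gas phase, in electronic energy, above the reactant at its lowest located minimum. Taking in the zero-point energy leaves a 22.1 kcal/mol barrier at ωB97M-V/def2-TZVP//B3LYP-D3(BJ)/def2-SVP in the gas phase, in electronic energy with zero-point energy, above the reactant at its lowest located minimum. The enthalpy comes out as a 21.9 kcal/mol barrier at ωB97M-V/def2-TZVP//B3LYP-D3(BJ)/def2-SVP in the gas phase, in enthalpy, above the reactant at its lowest located minimum. The free energy of activation is the difference in Gibbs energy between the saddle point and the reactant minimum, the quantity that transition state theory places in the exponent of a rate constant. The harmonic treatment yields a 22.3 kcal/mol barrier at ωB97M-V/def2-TZVP//B3LYP-D3(BJ)/def2-SVP in the gas phase, in free energy (harmonic, 1 atm), above the reactant at its lowest located minimum. The treatment of low modes yields a 22.2 kcal/mol barrier at ωB97M-V/def2-TZVP//B3LYP-D3(BJ)/def2-SVP in the gas phase, in free energy (low modes after Grimme, 1 atm), above the reactant at its lowest located minimum. The standard state comes next, and the harmonic treatment now gives a 22.3 kcal/mol barrier at ωB97M-V/def2-TZVP//B3LYP-D3(BJ)/def2-SVP in the gas phase, in free energy (harmonic, 1 M), above the reactant at its lowest located minimum. For the low modes the same state gives a 22.2 kcal/mol barrier at ωB97M-V/def2-TZVP//B3LYP-D3(BJ)/def2-SVP in the gas phase, in free energy (low modes after Grimme, 1 M), above the reactant at its lowest located minimum. On the level of the geometries, going from electronic energy to free energy (harmonic, 1 atm) at B3LYP-D3(BJ)/def2-SVP in the gas phase moves the barrier, counted from the reactant at its lowest located minimum, by 0.6 kcal/mol: the two values count as about the same.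

The structures stay fixed while the method of the energy evaluation changes. One set of structures, the saddle point and the minima on both sides as optimised at B3LYP-D3(BJ)/def2-SVP, gives a barrier in electronic energy above the reactant at its lowest located minimum in the gas phase of 15.2 kcal/mol at B3LYP-D3(BJ)/def2-SVP, 15.0 kcal/mol at B3LYP-D3(BJ)/def2-TZVP, 21.3 kcal/mol at M06-2X/6-31G(d), 22.0 kcal/mol at ωB97X-D/def2-SVP and 22.9 kcal/mol at ωB97M-V/def2-TZVP. Counted against the level of the geometries, in electronic energy in the gas phase, the change from B3LYP-D3(BJ)/def2-SVP to B3LYP-D3(BJ)/def2-TZVP//B3LYP-D3(BJ)/def2-SVP moves the barrier, counted from the reactant at its lowest located minimum, by 0.2 kcal/mol: the two values count as about the same. Next, in electronic energy in the gas phase, the change from B3LYP-D3(BJ)/def2-SVP to M06-2X/6-31G(d)//B3LYP-D3(BJ)/def2-SVP raises the barrier, counted from the reactant at its lowest located minimum, by 6.1 kcal/mol. Then, in electronic energy in the gas phase, the change from B3LYP-D3(BJ)/def2-SVP to ωB97X-D/def2-SVP//B3LYP-D3(BJ)/def2-SVP raises the barrier, counted from the reactant at its lowest located minimum, by 6.8 kcal/mol.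

Where does the step lead? The step has a reaction energy of -4.6 kcal/mol at ωB97M-V/def2-TZVP//B3LYP-D3(BJ)/def2-SVP in the gas phase, in electronic energy, between the minima at the two ends of the path. It also has a reaction energy of -12.7 kcal/mol at B3LYP-D3(BJ)/def2-SVP in the gas phase, in electronic energy, between the minima at the two ends of the path.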